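`C[C@@:7]1([CH:2]=O)[CH:9]=[CH:3][CH:4]=[C:6]1C1CCCC1>>C[C:7]1=[CH:9][CH:3]=[CH:4][C@:6]1(C1CCCC1)[CH:2]=O`

`C[C@@:7]1([CH:2]=O)[CH:9]=[CH:3][CH:4]=[C:6]1c1ccncc1>>C[C:7]1=[CH:9][CH:3]=[CH:4][C@:6]1(c1ccncc1)[CH:2]=O`

The two reactions shown share their class: either one, taken from left to right as drawn, is a [1,5]-sigmatropic shift of an acyl group around a cyclopentadiene ring.

One group separates the two structures: the cyclopentyl member carries a cyclopentyl group on C6, and the 4-pyridyl member carries a 4-pyridyl group there. On the left-hand side of each reaction stands a cyclopentadiene whose ring runs C7, C9, C3, C4, C6. C7 is the saturated ring carbon, and it holds a methyl group and the formyl group, which is attached through C2. On the right-hand side stands a cyclopentadiene in which C6 is the saturated ring carbon and holds the formyl group through C2. The two reactions change the same bonds. C2-C6 is the new bond, and C2-C7 is lost. In the ring, C7-C9 rises to a double bond, and so does C4-C3. C6-C4 drops to a single bond, and so does C3-C9. The group that differs between the members sits on C6 on both sides, directly on an atom whose bonds change. On the left-hand side, C6 is a double-bonded ring carbon next to C7. On the right-hand side, the group shares C6 with the formyl group.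

The four numbers rest on the structures optimised at B3LYP-D3(BJ)/def2-SVP; one definition serves both members: right-hand side less left-hand side, taken between the reactant and the product, each at its lowest located minimum; neither the kind of energy nor the medium changes: each number is an electronic reaction energy in the gas phase; which member has the lower, that is the more negative, reaction energy is said only for differences above 1.0 kcal/mol.

At B3LYP/def2-SVP the reaction energy of the cyclopentyl member is 0.3 kcal/mol and that of the 4-pyridyl member 5.3 kcal/mol; the difference comes to 5.0 kcal/mol, and the lower value belongs to the cyclopentyl member.

Taken at B3LYP-D3(BJ)/def2-SVP, the reaction energy is -0.9 kcal/mol in the cyclopentyl member's case and 4.8 kcal/mol in the 4-pyridyl member's; the two differ by 5.7 kcal/mol, with the cyclopentyl member the lower.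

The difference, the 4-pyridyl member's reaction energy less the cyclopentyl member's, is itself a reaction energy: that of a formal exchange, the 4-pyridyl member's reaction run forwards and the cyclopentyl member's run backwards.

Putting B3LYP-D3(BJ)/def2-SVP in place of B3LYP/def2-SVP shifts the cyclopentyl member's reaction energy by -1.2 kcal/mol and the 4-pyridyl member's by -0.5 kcal/mol: the difference goes from +5.0 kcal/mol to +5.7 kcal/mol, a change of 0.7 kcal/mol.

The count for this class covers 155 pairs built from 129 reactions: a reaction energy shifts by 0.9 kcal/mol in the median, a difference by 0.3 kcal/mol (sizes only); eight in ten differences change by 0.8 kcal/mol at most; ranking is possible at B3LYP/def2-SVP for 77 pairs: at B3LYP-D3(BJ)/def2-SVP the ranking comes out the same in 66, opposite in none, too close to call in 11; that count includes this pair.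

For a pair of the class that was not counted, no correction is applied: the difference at B3LYP/def2-SVP is taken over at B3LYP-D3(BJ)/def2-SVP, and eight times out of ten that misses by 0.8 kcal/mol or less; of the 77 ranked pairs the ranking survives in 66; the 0.3 kcal/mol of a difference compares with 0.9 kcal/mol for a reaction energy on its own: at least double; agreement between the two settings is counted; the accuracy of either level is a separate matter.

The rule, applied to this pair, misses by 0.7 kcal/mol, within the 0.8 kcal/mol allowed; the cyclopentyl member stays the lower member, at B3LYP/def2-SVP and at B3LYP-D3(BJ)/def2-SVP.

How often such an estimate holds was counted on some computed cases of the class; for further cases it may hold less often.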